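What could the forecaster see? It saw the structures, the bonds that change, the level and the medium. It saw no number of the calculation. The step as drawn is `CCC[C:8]1=[C:9](C)[CH2:10][CH:5]=[CH:4][CH2:1]1>>CCC[c:8]1[c:9](C)[cH:10][cH:5][cH:4][cH:1]1.[H][H]`.

As drawn, from left to right, this step is a loss of dihydrogen from a cyclohexa-1,4-diene to an arene.

I read the ring first. It has six atoms: C8, C9, C10, C5, C4 and C1. C9-C8 is drawn double, and so is C4-C5. C10 carries H10 and C1 carries H1. Those two carbons stand across the ring from each other. C8 bears the propyl group and C9 bears the methyl group. H10-H1 forms, and H10-C10 and C1-H1 break. That much is settled by the drawing.

Now I follow the forecaster's reasoning. The forecaster reasoned that H1 and H10 would leave as one molecule in a single concerted event. It reasoned that six electrons would move in a cycle through the two breaking bonds and one of the two ring double bonds. It argued that this cycle should keep the barrier far below the cost of two separate homolyses. The forecaster expected a large driving force. It thought the cost of stretching two carbon-hydrogen bonds at once would still be high. It thought the propyl and methyl groups could take no direct part and would lower the barrier only marginally. The forecaster guessed a figure for the barrier from this balance. It pictured C1-H1 stretched until the hydrogen would stand in mid-transfer. It pictured H10-H1 as substantially formed at the transition state but still short of its final value. The forecaster reasoned that the symmetry of the two breaking bonds should make the transition state central.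

Now I turn to the calculation. The computed transition state has a single imaginary frequency of 1425i cm-1.

I take the forming bond next. The path closes with an H10-H1 distance of 0.76 Å at the product end of the path. The transition state holds an H10-H1 distance of 1.03 Å at the transition state. The forecast of 1.03 Å for H10-H1 was exactly right, which counts as a hit.

Then I take a breaking bond. The reactant has a C1-H1 distance of 1.11 Å at the reactant end of the path. The transition state shows a C1-H1 distance of 1.51 Å at the transition state. The forecast of 1.46 Å for C1-H1 was 0.05 Å too short, which counts as a hit.

The other breaking bond is H10-C10. Its story runs from an H10-C10 distance of 1.11 Å at the reactant end of the path to an H10-C10 distance of 1.50 Å at the transition state. H10-C10 at the transition state, 1.50 Å, and C1-H1, 1.51 Å, are about the same.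

The charges are IAO charges and the bond orders are of Wiberg's kind, in the IAO basis, at B3LYP-D3(BJ)/def2-SVP.

How far has each bond come? At the reacting hydrogens I read H10-H1 with a bond order of 0.43 at the transition state, H10-C10 with a bond order of 0.46 and C1-H1 with a bond order of 0.45. The two bonds drawn double in the ring show C9-C8 with a bond order of 1.64 and C4-C5 with a bond order of 1.69. Around C10 I read C10-C9 with a bond order of 1.16 and C10-C5 with a bond order of 1.21. Around C1 I read C8-C1 with a bond order of 1.16 and C1-C4 with a bond order of 1.21.

Now the progress of the three reacting bonds. H10-H1 has made 43% of its change in bond order. H10-C10 has made 51% of its change in bond order. C1-H1 has made 51% of its change in bond order. On average the three forming and breaking bonds stand at 48% of their change in bond order. The blind forecast that the transition state would be central holds: the transition state is central.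

I commit to the shape of the path next. Along the path the bonds change in one stage. Along the path C1-H1 and H10-C10 change together.

I check the charges on one side of the ring. H10 has 0.13 e on H10 at the reactant end of the path and 0.03 e on H10 at the transition state. C10 has -0.24 e on C10 at the reactant end of the path and -0.16 e on C10 at the transition state.

Last comes the energy. Energies are given in free energy (low modes after Grimme, 1 atm) at ωB97M-V/def2-TZVP//B3LYP-D3(BJ)/def2-SVP in the gas phase, unless something else is named, and a barrier is counted from the minimum at the reactant end of the path.

In the calculation the step has a reaction energy of -8.3 kcal/mol in free energy (low modes after Grimme, 1 atm) between the minima at the two ends of the path at ωB97M-V/def2-TZVP//B3LYP-D3(BJ)/def2-SVP in the gas phase.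

For the climb, the calculation gives a barrier of 44.7 kcal/mol in free energy (low modes after Grimme, 1 atm) above the minimum at the reactant end of the path at ωB97M-V/def2-TZVP//B3LYP-D3(BJ)/def2-SVP in the gas phase. The blind forecast of 43.0 kcal/mol for the barrier in free energy (low modes after Grimme, 1 atm) above the minimum at the reactant end of the path at ωB97M-V/def2-TZVP//B3LYP-D3(BJ)/def2-SVP in the gas phase was 1.7 kcal/mol too low, which counts as a hit.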